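`C/[C:7](CC#N)=[S+:8]\[O-:6].C[C:2]#[C:5]Br>>C[C@@:7]1(CC#N)[S:8][O:6][C:2](C)=[C:5]1Br`

`COC/[C:7](C)=[S+:8]/[O-:6].C[C:2]#[C:5]Br>>COC[C@@:7]1(C)[S:8][O:6][C:2](C)=[C:5]1Br`

The pair shown is made of two reactions of a single class: each time, from left to right as drawn, a 1,3-dipolar cycloaddition of a sulfine (a thiocarbonyl oxide) to an alkyne.

The cyanomethyl member and the methoxymethyl member share one alkyne on the left-hand side: C5 carries bromine, C2 carries a methyl group, and a triple bond joins the two atoms. Its partner in each member is a sulfine, in which C7 is doubly bonded to S8 and S8 carries O6, with a positive formal charge on S8 and a negative one on O6. The right-hand side of each member is one molecule, a five-membered ring of C7, S8, O6, C2 and C5. Two bonds are new there: C7-C5 forms, and O6-C2 forms. C7-S8 drops to a single bond, and C5-C2, a triple bond on the left, is drawn as a double bond on the right. The formal charges on S8 and O6 are gone, and no pair of labelled atoms is parted. The one group that is changed sits on C7: the cyanomethyl member has a cyanomethyl group there, and the methoxymethyl member has a methoxymethyl group. On each side of both reactions this group is bonded directly to C7, an atom whose bonds change.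

A reaction energy is, for both members, the difference between the separate, relaxed molecules of the two sides, left-hand side subtracted from right-hand side; reaction energies are ranked with their signs, the more negative being the lower, and not ranked at 1.0 kcal/mol or less apart; the structures of reactants and products were optimised once, at B3LYP-D3(BJ)/def2-SVP, and both levels use them; neither the kind of energy nor the medium changes: each number is an electronic reaction energy in the gas phase.

The reaction energies at B3LYP-D3(BJ)/def2-SVP are -67.2 kcal/mol (the cyanomethyl member) and -67.3 kcal/mol (the methoxymethyl member), 0.1 kcal/mol from each other: no lower member is named.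

The cyanomethyl member has a reaction energy of -50.1 kcal/mol at B3LYP-D3(BJ)/def2-TZVP, the methoxymethyl member one of -49.0 kcal/mol; the difference comes to 1.1 kcal/mol, and the lower value belongs to the cyanomethyl member.

Subtracting the cyanomethyl member's reaction energy from the methoxymethyl member's gives the energy of a formal exchange: the methoxymethyl member's reaction forwards, the cyanomethyl member's backwards.

Putting B3LYP-D3(BJ)/def2-TZVP in place of B3LYP-D3(BJ)/def2-SVP shifts the cyanomethyl member's reaction energy by +17.1 kcal/mol and the methoxymethyl member's by +18.3 kcal/mol; with its sign, the difference is -0.1 kcal/mol before and +1.1 kcal/mol after the change, 1.2 kcal/mol apart.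

In this class, where 566 pairs of 461 reactions are counted, one reaction energy shifts by 18.9 kcal/mol and a pair's difference by 0.6 kcal/mol (median sizes); in eight pairs out of ten the difference changes by 1.3 kcal/mol at most; a lower member is named at B3LYP-D3(BJ)/def2-SVP in 435 pairs; at B3LYP-D3(BJ)/def2-TZVP that member stays lower in 389, gives way in none, and the call is too close in 46; this pair is one of the pairs counted for the class.

Looking ahead to the next pair of this class, the difference at B3LYP-D3(BJ)/def2-SVP is kept as the estimate at B3LYP-D3(BJ)/def2-TZVP, with 1.3 kcal/mol either way covering eight cases out of ten; the ranking is kept in 389 of 435 ranked pairs; one reaction energy alone shifts by 18.9 kcal/mol in the median, at least double the 0.6 kcal/mol of a difference; whether either level is right in itself, these counts do not say.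

This pair's own difference changes by 1.2 kcal/mol between the two settings, within the rule's 1.3 kcal/mol; the call is too close at B3LYP-D3(BJ)/def2-SVP; at B3LYP-D3(BJ)/def2-TZVP the lower reaction energy belongs to the cyanomethyl member.

How often such an estimate holds was counted on some computed cases of the class; for further cases it may hold less often.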